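`C1COC([c:6]2[n:8][n:7][cH:10][n:2][n:4]2)O1.[CH:11]#[CH:5]>>C1COC([C@:6]23[N:8]=[N:7][C@H:10]([N:2]=[N:4]2)[CH:11]=[CH:5]3)O1`

`C1CC1[c:6]1[n:8][n:7][cH:10][n:2][n:4]1.[CH:11]#[CH:5]>>C1CC1[C@@:6]12[N:8]=[N:7][C@@H:10]([N:2]=[N:4]1)[CH:11]=[CH:5]2`

Each of the two reactions drawn here, read from left to right, is a Diels-Alder reaction of an azine with an alkyne.

The single change between the two structures is the group on C6: the 1,3-dioxolan-2-yl member carries a saturated five-membered ring with two oxygen atoms, joined to C6 through the ring carbon between those oxygens, and the cyclopropyl member carries a three-membered carbon ring. In both members the azine is a tetrazine, a six-membered ring of four nitrogen atoms and two carbon atoms, running C6, N8, N7, C10, N2, N4, and C10 bears a hydrogen atom. The alkyne is ethyne, with C11 and C5 as its carbon atoms. Two bonds form, C10-C11 and C6-C5, and no bond breaks as drawn. C11-C5 ends as a double bond. N2-N4 and N7-N8 each rise to a double bond, while C10-N2, N4-C6, C10-N7 and N8-C6 each drop to a single bond. The changed group stands on C6, an atom that gains a bond, across the ring from C10. Each product is bicyclic: the bridgeheads C6 and C10 are joined by three two-atom bridges, N8-N7, N4-N2 and C5-C11.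

All barriers here are electronic energies from one level, B3LYP-D3(BJ)/def2-SVP; a barrier means, for both members, the height above the separated molecules; which barrier is the lower is said only for gaps over 1.0 kcal/mol; the geometries come from the gas phase for both media. In the gas phase the barrier is 10.7 kcal/mol for the 1,3-dioxolan-2-yl member and 14.8 kcal/mol for the cyclopropyl member; between the two lies a gap of 4.1 kcal/mol, the 1,3-dioxolan-2-yl member being the lower. The barriers in a conductor-like polarizable continuum model of toluene are 11.4 kcal/mol for the 1,3-dioxolan-2-yl member and 15.0 kcal/mol for the cyclopropyl member: the 1,3-dioxolan-2-yl member has the lower barrier, by 3.6 kcal/mol. Between the gas phase and the conductor-like model of toluene the two barriers move by +0.7 kcal/mol (the 1,3-dioxolan-2-yl member) and +0.2 kcal/mol (the cyclopropyl member); the gap, the cyclopropyl member's barrier less the 1,3-dioxolan-2-yl member's, goes from +4.1 kcal/mol to +3.6 kcal/mol: a move of 0.5 kcal/mol. Over 50 counted pairs, made of 50 reactions of this class, by size, the median move is 0.3 kcal/mol for a barrier and 0.3 kcal/mol for a gap, and eight gaps of ten move by 0.6 kcal/mol or less; 22 of the pairs have a gap that is called in the gas phase: in the conductor-like model of toluene the order is kept in 16 of these, turned round in none and too close to call in 6; this pair is one of those counted. Where a further pair of the class comes in, the gap in the gas phase stands for the gap in the conductor-like model of toluene, give or take 0.6 kcal/mol in eight cases of ten; a single barrier moves no further here than a gap: 0.3 kcal/mol in the median against 0.3 kcal/mol; the 0.6 kcal/mol comes from the spread of the gaps' moves and says nothing of the error of the continuum model. For this pair the gap's move is 0.5 kcal/mol: within the 0.6 kcal/mol that covers eight cases of ten; the 1,3-dioxolan-2-yl member has the lower barrier in the gas phase and in the conductor-like model of toluene alike: the order holds.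

How often such an estimate holds was counted on some computed cases of the class; for further cases it may hold less often.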